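How much does the barrier for this step depend on the level of theory I choose?

Let us start with the drawing, because the structures come before any number: `COC(=O)[CH:5]=[N+:7]=[N-:3].CC[C:6]#[C:9]C>>CC[C:6]1=[C:9](C)[C@@H:5](C(=O)OC)[N:7]=[N:3]1`. C5 carries a hydrogen and the ester group, and it is bonded to N7, which in turn is bonded to the terminal atom N3. As drawn, N7 has the positive formal charge and N3 the negative one. In the other molecule, C6 and C9 are joined by a triple bond, with an ethyl group on C6 and a methyl group on C9. The step drawn here, read from left to right, is a 1,3-dipolar cycloaddition of a diazo compound to an alkyne.

Two bonds form, C5-C9 and N3-C6. C5-N7 drops to a single bond, and the triple bond C9-C6 is drawn as a double bond in the product. The product holds a ring of five atoms, and C5 still carries its hydrogen and its ester group. In the calculation, the reacting atoms at the saddle point form a ring of five atoms. That saddle point is s-trans: the carbonyl group on C5 has its oxygen on the side of its bond to C5 away from the double bond C5-N7.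

The saddle point and the minima on both sides were optimised at B3LYP-D3(BJ)/def2-SVP, and every other level here is a single point on those geometries. So two questions are open. How high is the barrier at the geometry's own level, and how far does the number differ at each of the others? Unless the sentence names something else, read every energy as electronic energy at B3LYP-D3(BJ)/def2-SVP in the gas phase and every barrier as measured from the separated molecules. The calculation gives a 17.0 kcal/mol barrier at B3LYP-D3(BJ)/def2-SVP in the gas phase, in electronic energy, above the separated molecules. For the two sides of the step, it has a reaction energy of -45.6 kcal/mol at B3LYP-D3(BJ)/def2-SVP in the gas phase, in electronic energy, between the separate, relaxed molecules of the two sides.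

What happens when the dispersion term is left out? A single point on those geometries yields a 24.8 kcal/mol barrier at B3LYP/def2-SVP//B3LYP-D3(BJ)/def2-SVP in the gas phase, in electronic energy, above the separated molecules. Between the two sides, that single point has a reaction energy of -38.0 kcal/mol at B3LYP/def2-SVP//B3LYP-D3(BJ)/def2-SVP in the gas phase, in electronic energy, between the separate, relaxed molecules of the two sides. At B3LYP-D3(BJ)/def2-SVP, in electronic energy, the D3(BJ) dispersion term lowers the barrier, counted from the separated molecules, by 7.8 kcal/mol.

Now let us change the functional, taking one basis set and then another. What do those two single points say? The first has a 21.4 kcal/mol barrier at M06-2X/6-311+G(d,p)//B3LYP-D3(BJ)/def2-SVP in the gas phase, in electronic energy, above the separated molecules. Its figure for the two sides is a reaction energy of -45.5 kcal/mol at M06-2X/6-311+G(d,p)//B3LYP-D3(BJ)/def2-SVP in the gas phase, in electronic energy, between the separate, relaxed molecules of the two sides. In electronic energy in the gas phase, the change from B3LYP-D3(BJ)/def2-SVP to M06-2X/6-311+G(d,p)//B3LYP-D3(BJ)/def2-SVP raises the barrier, counted from the separated molecules, by 4.4 kcal/mol.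

The second single point has a 23.7 kcal/mol barrier at M06-2X/def2-TZVP//B3LYP-D3(BJ)/def2-SVP in the gas phase, in electronic energy, above the separated molecules. For the two sides it has a reaction energy of -42.4 kcal/mol at M06-2X/def2-TZVP//B3LYP-D3(BJ)/def2-SVP in the gas phase, in electronic energy, between the separate, relaxed molecules of the two sides. In electronic energy in the gas phase, the change from B3LYP-D3(BJ)/def2-SVP to M06-2X/def2-TZVP//B3LYP-D3(BJ)/def2-SVP raises the barrier, counted from the separated molecules, by 6.7 kcal/mol.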